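`CC(=O)[C:6](=[O:4])[C@@H:5](C)[Si:2](C)(C)C`

As drawn, the reactant carries a trimethylsilyl group on C5, and C5 stands next to the carbonyl carbon C6, which bears O4 and an acetyl group: `CC(=O)[C:6](=[O:4])[C@@H:5](C)[Si:2](C)(C)C>>CC(=O)/[C:6]([O:4][Si:2](C)(C)C)=[CH:5]\C`. The step drawn here, read from left to right, is a 1,3-shift of a silyl group from carbon to oxygen.

The reactant is a diketone whose two carbonyl groups stand side by side, one being the acetyl group and the other C6 with its doubly bonded O4. C5 bears four different substituents: a hydrogen, a methyl group, the silicon atom Si2 and C6. It is therefore a stereocentre, and the drawing gives it one configuration. Si2 bears three methyl groups, and its fourth bond runs to C5. O4 has no bond to any atom besides C6. The two molecules are isomers, with no atom entering or leaving.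

Four atoms carry all the change. Si2-O4 forms and Si2-C5 breaks, so the silyl group exchanges carbon for oxygen as its fourth partner. C5-C6 rises to a double bond, and C6-O4 drops to a single bond. The three methyl groups on silicon stay in place, as do the hydrogen and the methyl group on C5, and the acetyl group is drawn unchanged on C6.

The product is a silyl enol ether, and what is new in it is the silicon-oxygen bond and the carbon-carbon double bond. O4 now bears the trimethylsilyl group, C6 bears O4 and the acetyl group, and C5 is a doubly bonded carbon with its hydrogen and methyl group, no longer a stereocentre.

On geometries from B3LYP-D3(BJ)/def2-SVP throughout: electronic energies in the gas phase, with barriers from the reactant at its lowest located minimum. 33.3 kcal/mol at M06-2X/def2-TZVP, 32.4 kcal/mol at ωB97M-V/def2-TZVP: this step's barrier moves by -0.9 kcal/mol between the two. Eight of ten of the 83 steps of its class computed alike show a move between -0.9 kcal/mol and -0.4 kcal/mol, with a median of -0.6 kcal/mol: this step lies at the lower edge of that span. For a next step of this class computed alike: add the class's median to the barrier at M06-2X/def2-TZVP and allow for 0.3 kcal/mol: in eight of ten or more of these steps the sum lay that near the barrier at ωB97M-V/def2-TZVP. For this step the sum is 32.7 kcal/mol and the barrier at ωB97M-V/def2-TZVP 32.4 kcal/mol: 0.3 kcal/mol apart, within the allowance; without the median added the miss is 0.9 kcal/mol; this step is one of the 83 steps counted.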